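`COC(=O)Oc1cc[c:1](-[c:8]2[n:3][o:5][c:2](=O)[o:7]2)cc1>>COC(=O)Oc1cc[c:1]([N:3]=[C:8]=[O:7])cc1.O=[C:2]=[O:5]`

`O=[N+]([O-])c1ccc(-c2cc[c:1](-[c:8]3[n:3][o:5][c:2](=O)[o:7]3)cc2)cc1>>O=[C:2]=[O:5].O=[N+]([O-])c1ccc(-c2cc[c:1]([N:3]=[C:8]=[O:7])cc2)cc1`

One class holds both reactions shown: taken from left to right as drawn, either one is a loss of carbon dioxide from a dioxazolone to an isocyanate (the Lossen type).

The single change between the two structures is the group para to C1 on the benzene ring: a methoxycarbonyloxy group, bound through an oxygen atom, in the methoxycarbonyloxy member, and a 4-nitrophenyl group, bound through a ring carbon, in the 4-nitrophenyl member. On both sides of both reactions this group stands on that para carbon, which is neither one of the atoms whose bonds change nor a neighbour of one; three ring bonds separate it from C1. The left-hand side of each reaction is one molecule, an aryl dioxazolone with a five-membered ring. The atoms of that ring, in sequence, are C8, N3, O5, C2 and O7; C2 also carries a carbonyl oxygen outside the ring, and C8 is bonded to C1. The right-hand side is two molecules. One is carbon dioxide, built from C2, O5 and that carbonyl oxygen. The other is an aryl isocyanate, in which C1 is bonded to N3, N3 to C8 and C8 to O7. One bond is new on the right-hand side, C1-N3. Three bonds of the left-hand side are gone there: C1-C8, N3-O5 and C2-O7. Of the bonds that remain, C8-O7 rises to a double bond and O5-C2 rises to a double bond.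

The four numbers rest on the structures optimised at B3LYP-D3(BJ)/def2-SVP, on which the harmonic frequencies are computed at the same level; for both members the reaction energy is taken between the separate, relaxed molecules of the two sides, right-hand side less left-hand side; what is compared throughout is the reaction energy at B3LYP-D3(BJ)/def2-SVP in the gas phase; two reaction energies within 1.0 kcal/mol of each other are too close to call; otherwise the more negative one is named as the lower; in the free energies the temperature is 298.15 K and each molecule is an ideal gas at 1 atm; both reactions split one molecule into two; the entropy gained with the new free motion enters only the free energy, with a minus sign. The methoxycarbonyloxy member has a reaction energy of -40.4 kcal/mol in electronic energy, the 4-nitrophenyl member one of -41.6 kcal/mol; the 4-nitrophenyl member's reaction energy is the lower of the two, by 1.2 kcal/mol. In free energy, -54.5 kcal/mol is computed as the reaction energy of the methoxycarbonyloxy member, -55.6 kcal/mol as that of the 4-nitrophenyl member; the 4-nitrophenyl member's reaction energy is the lower of the two, by 1.1 kcal/mol. The difference, the 4-nitrophenyl member's reaction energy less the methoxycarbonyloxy member's, is itself a reaction energy: that of a formal exchange, the 4-nitrophenyl member's reaction run forwards and the methoxycarbonyloxy member's run backwards. The shifts from electronic energy to free energy are -14.1 kcal/mol (the methoxycarbonyloxy member) and -14.0 kcal/mol (the 4-nitrophenyl member); the difference between the two changes by 0.1 kcal/mol, from -1.2 kcal/mol to -1.1 kcal/mol. Within the class (269 counted pairs from 190 reactions), a reaction energy shifts by 14.1 kcal/mol in the median, a difference by 0.3 kcal/mol (sizes only); eight in ten differences change by 0.6 kcal/mol at most; ranking is possible in electronic energy for 104 pairs: in free energy the ranking comes out the same in 93, opposite in none, too close to call in 11; that count includes this pair. Looking ahead to the next pair of this class, carry the difference in electronic energy over unchanged; eight times out of ten the difference in free energy lies within 0.6 kcal/mol of that; in 93 of the 104 ranked pairs the lower member stays the same; single reaction energies are shifted at least twice as much, 14.1 kcal/mol against 0.3 kcal/mol in the median; whether the harmonic treatment is right in itself, these counts do not say. Held against that rule, this pair's difference changes by 0.1 kcal/mol, within the rule's 0.6 kcal/mol; in electronic energy as in free energy, the lower reaction energy belongs to the 4-nitrophenyl member.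

How often such an estimate holds was counted on some computed cases of the class; for further cases it may hold less often.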